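The bonds to make and break, named by their atom labels, come from this drawing: `[CH2:7]=[S+:5][O-:8].C/[CH:9]=[CH:6]\c1ccncc1>>C[C@@H:9]1[O:8][S:5][CH2:7][C@@H:6]1c1ccncc1`. As drawn, from left to right, this step is a 1,3-dipolar cycloaddition of a sulfine (a thiocarbonyl oxide) to an alkene. Two bonds have to be made, C7-C6 and O8-C9, and both are new on the product side. On the left stand two separate molecules. The sulfine `[CH2:7]=[S+:5][O-:8]` is a three-atom chain, with the methylene carbon C7 double-bonded to S5 and the oxygen O8 on the sulfur. S5 carries the formal positive charge and O8 the formal negative one. The partner `C/[CH:9]=[CH:6]\c1ccncc1` is an alkene with a methyl group on C9 and a pyridine ring on C6, attached through the ring carbon opposite the nitrogen; these two groups are drawn cis across the C6-C9 double bond. No bond is lost outright. Two double bonds give way instead: C7-S5 drops to a single bond and C6-C9 drops to a single bond. On the right stands one molecule, `C[C@@H:9]1[O:8][S:5][CH2:7][C@@H:6]1c1ccncc1`, with a saturated ring of five atoms, C9, O8, S5, C7 and C6, and no formal charge left on S5 or O8. C6 and C9 are now stereocentres, each drawn with its configuration. Throughout this class two molecules become one; each reaction energy is the difference between the separate, relaxed molecules of the two sides: what the product side has, less what the reactant side has; everything here is at B3LYP-D3(BJ)/def2-SVP in the gas phase, the geometries and harmonic frequencies too. This step's reaction energy: -46.4 kcal/mol in electronic energy, -41.6 kcal/mol with zero-point energy; the correction is +4.8 kcal/mol. The correction is a change in zero-point energy, the energy that every vibration keeps even at absolute zero: where two molecules join, part of their translation and rotation turns into new vibrations, which add to the product side's zero-point energy. Leaving the class aside and counting all 22,029 computed steps in which two molecules become one, none larger than 28 non-hydrogen atoms, the median of the corrections is +4.5 kcal/mol and four in five fall between +3.4 kcal/mol and +5.6 kcal/mol; a step of an unknown class can go by this: add 4.5 kcal/mol to its electronic reaction energy, give or take 1.1 kcal/mol. That margin comes from the classes counted, most of them cycloadditions, and holds less often outside them. Counting this class alone, 512 steps give a median correction of +4.7 kcal/mol, four in five between +4.3 kcal/mol and +5.1 kcal/mol; this step's own correction lies inside that range. The reaction energy with zero-point energy of a further step of this class is estimated by its electronic reaction energy plus 4.7 kcal/mol, the margin being 0.4 kcal/mol, that range's farthest reach from its median; both margins are on the correction between the two kinds of energy, neither on the level's own error. On this step, by the count of molecules alone, -46.4 kcal/mol plus 4.5 kcal/mol gives -41.9 kcal/mol, 0.3 kcal/mol from the computed -41.6 kcal/mol: inside the count's margin of 1.1 kcal/mol. With the class's median instead, -46.4 kcal/mol plus 4.7 kcal/mol makes -41.7 kcal/mol, 0.1 kcal/mol away from the computed -41.6 kcal/mol, inside the class's margin of 0.4 kcal/mol; the nearer estimate is the class's. The def2-SVP basis is too small for the bonds of oxidised sulfur. With the geometries unchanged, a better level, ωB97M-V/def2-TZVP, gives this step an electronic reaction energy of -38.2 kcal/mol.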